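The starting molecule `N#Cc1[nH]c[cH:1][n:8]1` is a five-membered ring with two nitrogen atoms. One nitrogen carries a hydrogen; the other, N8, carries none. Between the two nitrogens sits a ring carbon that bears the cyano group. C1 is the ring carbon bonded directly to N8, and it holds the hydrogen H1.

What has to happen to reach `[N-]=C=C1NC=[C+:1][NH:8]1`? H1 moves from C1 to its neighbour N8. The bond C1-H1 breaks and the bond N8-H1 forms. In the product as drawn, both ring nitrogens carry a hydrogen, C1 is left with a formal positive charge, and the terminal nitrogen of the former cyano group holds a formal negative charge.

What shape does the saddle point take? C1 and N8 are already bonded, so H1 bridges two adjacent atoms, and the reacting atoms C1, H1 and N8 form a ring of three atoms at the saddle point.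

How high is the climb for such a shift between neighbours, and where does the product lie against the reactant? A convention is needed at this point: barriers are counted from the minimum at the reactant end of the path; unless something else is named they are given in electronic energy, in the gas phase, at B3LYP-D3(BJ)/def2-SVP. The saddle point and the minima on both sides were optimised at that level, and for this step the calculation gives a barrier of 89.4 kcal/mol in electronic energy above the minimum at the reactant end of the path at B3LYP-D3(BJ)/def2-SVP in the gas phase. For the product side it gives a reaction energy in electronic energy between the minima at the two ends of the path at B3LYP-D3(BJ)/def2-SVP in the gas phase that comes to 45.9 kcal/mol.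

How much do these numbers move when another level is applied as single points on those same optimised structures? With the next level in turn, the calculation gives a barrier of 89.6 kcal/mol in electronic energy above the minimum at the reactant end of the path at M06-2X/def2-TZVP//B3LYP-D3(BJ)/def2-SVP in the gas phase. Against the geometry's own level, in electronic energy in the gas phase, the change from B3LYP-D3(BJ)/def2-SVP to M06-2X/def2-TZVP//B3LYP-D3(BJ)/def2-SVP moves the barrier, counted from the minimum at the reactant end of the path, by 0.3 kcal/mol, which counts as about the same. For the product side the calculation then gives a reaction energy in electronic energy between the minima at the two ends of the path at M06-2X/def2-TZVP//B3LYP-D3(BJ)/def2-SVP in the gas phase that comes to 47.0 kcal/mol.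

What does the third level say of the same step? Here the calculation gives a barrier of 89.4 kcal/mol in electronic energy above the minimum at the reactant end of the path at ωB97M-V/def2-TZVP//B3LYP-D3(BJ)/def2-SVP in the gas phase. Against the geometry's own level, in electronic energy in the gas phase, the change from B3LYP-D3(BJ)/def2-SVP to ωB97M-V/def2-TZVP//B3LYP-D3(BJ)/def2-SVP moves the barrier, counted from the minimum at the reactant end of the path, by 0.0 kcal/mol, which counts as about the same. For the two ends of the path the calculation gives a reaction energy in electronic energy between the minima at the two ends of the path at ωB97M-V/def2-TZVP//B3LYP-D3(BJ)/def2-SVP in the gas phase that comes to 46.9 kcal/mol.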